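`[CH:8]#[N+:9][NH-:5].FC(F)(F)[C:2]#[N:1]`

Start with the ring of atoms in which the bonds change: at the saddle point the reacting atoms form a ring of five, C8, N9 and N5 from one molecule and C2 and N1 from the other, in the reaction `[CH:8]#[N+:9][NH-:5].FC(F)(F)[C:2]#[N:1]>>FC(F)(F)[c:2]1[nH:5][n:9][cH:8][n:1]1`. As drawn, from left to right, this step is a 1,3-dipolar cycloaddition of a nitrile imine to a nitrile.

As a synthetic chemist I read the two partners atom by atom. The nitrile imine, `[CH:8]#[N+:9][NH-:5]`, is a chain of three heavy atoms. C8 carries one hydrogen and is drawn with a triple bond to N9. N9 carries the formal positive charge and has no group of its own. N5 is joined to N9 and carries one hydrogen and the formal negative charge. Both ends of this chain bear hydrogen and nothing else.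

The nitrile, `[N:1]#[C:2]C(F)(F)F`, is drawn with a triple bond from C2 to N1. N1 carries nothing further. C2 carries the trifluoromethyl group, and that is the one substituent other than hydrogen on any reacting atom; its three fluorines sit on the carbon joined to C2.

Two bonds form. C8-N1 is a new bond between the carbon of the nitrile imine and the nitrogen of the nitrile. N5-C2 is the other new bond, between the hydrogen-bearing nitrogen and the carbon that holds the trifluoromethyl group. Nothing breaks as drawn: every link on the left is still there on the right. C8-N9 and N1-C2 are triple bonds on the left and ring bonds on the right, and both lose bond order in the step.

The product, `FC(F)(F)[c:2]1[n:1][cH:8][n:9][nH:5]1`, is a neutral five-membered ring of three nitrogens and two carbons. Going round it, the atoms run C2, N5, N9, C8, N1 and back to C2. N5 keeps its hydrogen, C8 keeps its hydrogen, and C2 keeps the trifluoromethyl group, while N9 and N1 carry no substituent. The substitution pattern can be read straight off: the carbon with the trifluoromethyl group is bonded to N5 and N1, and the carbon with the hydrogen is bonded to N9 and N1. Both formal charges of the nitrile imine are gone.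

At B3LYP-D3(BJ)/def2-SVP in the gas phase: electronic energies, counted from the complex of the two partners; a bond's progress is the share made of its change in Wiberg bond order between the path's two ends. The step has a barrier of 7.2 kcal/mol and a reaction energy of -84.2 kcal/mol. At the saddle point C8-N1 measures 2.32 Å (bond order 0.21) and N5-C2 measures 2.13 Å (bond order 0.27). At the saddle point the two forming bonds have come 18% of their way on the mean; its class, 47 steps computed alike, has a median of 17%, with eight of ten from 15% to 18%: this step lies at the upper edge of that span, within a point of its end. These steps split at their median reaction energy, -78.0 kcal/mol: the more downhill half has its saddle points at a median of 17%, the other half at 17%: within a point of each other: in this class the two halves do not part; this step is of the more downhill half. Three classes computed alike, in the order of their median reaction energies, each with that median and with the median of how far the bonds have come at its saddle points: this step's class, 47 steps: -78.0 kcal/mol, 17%; a 4 pi electrocyclic ring closure of a pentadienyl cation, 180 steps: -21.1 kcal/mol, 29%; a 1,3-dipolar cycloaddition of a diazo compound to a nitrile, 53 steps: -10.0 kcal/mol, 33%. On a next step of this step's class allow for 2 points to either side of the class's median: eight of ten or more of its steps lie within that.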